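How far along its path does the saddle point of this step lie, and does the step stand where the others of its class stand?

That is a good question, and the place to begin is the drawing, with the groups that stand on the reacting atoms: `CC(=O)/[CH:4]=[N+:1](/C)[O-:7].FC(F)(F)[CH:5]=[CH2:3]>>CC(=O)[C@@H:4]1[N:1](C)[O:7][CH2:3][C@H:5]1C(F)(F)F`. As drawn, from left to right, this step is a 1,3-dipolar cycloaddition of a nitrone to an alkene.

Take the nitrone, `CC(=O)/[CH:4]=[N+:1](/C)[O-:7]`, atom by atom. Its carbon, C4, carries one hydrogen and an acetyl group, so a carbonyl carbon stands directly next to this reacting atom. C4 is joined by a double bond to N1. N1 carries a methyl group and the formal positive charge. N1 is also joined to O7, which carries the formal negative charge and has no further substituent. The chain C4, N1, O7 is the part of this molecule that takes part in the step.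

Now the alkene, `FC(F)(F)[CH:5]=[CH2:3]`. Its two carbons carry different things. C3 is a methylene end, with two hydrogens on it. C5 carries one hydrogen and the trifluoromethyl group, so a carbon with three fluorines stands directly next to this reacting atom.

Next, read across to the product, `CC(=O)[C@@H:4]1[N:1](C)[O:7][CH2:3][C@H:5]1C(F)(F)F`. Two bonds form. The new bond C4-C5 joins the acetyl-bearing carbon of the nitrone to the trifluoromethyl-bearing carbon of the alkene. The new bond O7-C3 joins the oxygen of the nitrone to the methylene end of the alkene. Meanwhile, C4-N1 drops to a single bond, and C5-C3 drops to a single bond. The formal charges on N1 and O7 are absent from the product as drawn.

The product is one ring, running from C4 through N1, O7, C3 and C5 and back to C4. The acetyl group stays on C4, the methyl group stays on N1, and the trifluoromethyl group stays on C5, so the acetyl and trifluoromethyl groups stand on neighbouring ring atoms. C4 and C5 are both drawn as stereocentres.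

One structure remains, the one between these two ends. At the saddle point the reacting atoms form a ring of five atoms, and the calculated transition state is endo, with the acetyl carbonyl group s-trans to the C4-N1 double bond.

Energies are electronic, at B3LYP-D3(BJ)/def2-SVP in the gas phase, counted from the complex of the two partners; how far a bond has come means the share made of its change in Wiberg bond order between the path's two ends. This step's barrier is 14.2 kcal/mol and its reaction energy -22.0 kcal/mol. The saddle point in numbers: C4-C5 2.20 Å (bond order 0.37) and O7-C3 1.98 Å (bond order 0.44). 41%: so far, on the mean, the two forming bonds have come at the saddle point; over 415 steps of the class, computed alike, the median is 39%, and the middle eight tenths run from 30% to 42%: this step lies at the upper edge of that span, within a point of its end. These steps split at their median reaction energy, -20.9 kcal/mol: the more downhill half has its saddle points at a median of 37%, the other half at 41%: in this class the bonds have come less far at the saddle points of the more downhill steps; this step is of the more downhill half. From class to class: of the 87 classes computed alike, the third whose median reaction energies are the most downhill (-107.9 kcal/mol to -31.5 kcal/mol) has its classes' saddle points at a median of 27%, the middle third 39%, the third at the uphill end (-9.5 kcal/mol to +39.7 kcal/mol) 51%; this step's class, at -20.9 kcal/mol, is of the middle third; for related steps textbooks know this direction, the more downhill the earlier the saddle point, as the Hammond postulate. On a next step of this step's class allow for 9 points to either side of the class's median: eight of ten or more of its steps lie within that; less far the more downhill that next step is.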